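Let us begin where the forecaster began, with what you can see and what you cannot. The forecaster had the structures, the bonds that change, the level and the medium, and it had no number from the calculation. Here is the step: `CCC(=O)[C:2]1=[CH:5][CH:1]=[CH:9][C@H:7]1[SiH3:4]>>CCC(=O)[C@:2]1([SiH3:4])[CH:5]=[CH:1][CH:9]=[CH:7]1`. As drawn, from left to right, this step is a [1,5]-sigmatropic shift of a silyl group around a cyclopentadiene ring.

What can you read off the drawing? The ring has five atoms. In the reactant, C7 carries the silyl group and a hydrogen, while the propanoyl group stands on its neighbour C2. In the product, C2 carries both groups. So the Si4-C7 bond breaks and the new Si4-C2 bond forms. Around the ring, C2-C5 and C1-C9 each drop to a single bond, and C5-C1 and C7-C9 each rise to a double bond.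

What would you guess from this alone? The forecaster pictured Si4 bridging C2 and C7 at the saddle point with both contacts stretched. It reasoned that a large and polarisable silicon should tolerate this bridging, so that the shift should be intrinsically easy. The forecaster reasoned that the propanoyl group would lose its conjugation with the ring once C2 became saturated. The product was therefore expected to lie above the reactant in energy. That should displace the saddle point toward the product side and raise the barrier above the intrinsic value. The forming Si4-C2 contact was expected to be somewhat shorter than the breaking Si4-C7 contact. The forecaster concluded that the transition state would be late, and it guessed a figure for the barrier and a distance for each contact.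

Now turn to the calculation. Silicon starts with an Si4-C7 distance of 1.93 Å at the reactant end of the path and ends with an Si4-C2 distance of 1.94 Å at the product end of the path. The saddle point between them carries a single imaginary frequency of 306i cm-1, and the path has a single stage.

Take the forming bond next. The optimised saddle point has an Si4-C2 distance of 2.15 Å at the transition state, and the forecast of 2.20 Å for Si4-C2 is 0.05 Å longer than the calculated value and counts as a hit. Now the breaking bond. The same structure has an Si4-C7 distance of 2.19 Å, and the forecast of 2.30 Å for Si4-C7 is 0.11 Å longer than the calculated value and counts as a hit. Si4-C7 at the transition state, 2.19 Å, is longer than Si4-C2, 2.15 Å.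

How high is the climb? The level is ωB97M-V/def2-TZVP//B3LYP-D3(BJ)/def2-SVP in the gas phase and the energies are given in electronic energy, unless something else is named; a barrier is counted from the minimum at the reactant end of the path. For this step the computed value is a 13.0 kcal/mol barrier in electronic energy above the minimum at the reactant end of the path at ωB97M-V/def2-TZVP//B3LYP-D3(BJ)/def2-SVP in the gas phase. The blind forecast of 16.0 kcal/mol for the barrier in electronic energy above the minimum at the reactant end of the path at ωB97M-V/def2-TZVP//B3LYP-D3(BJ)/def2-SVP in the gas phase lies 3.0 kcal/mol over the calculated value. For the step as a whole, the calculation has a 4.4 kcal/mol reaction energy in electronic energy between the minima at the two ends of the path at ωB97M-V/def2-TZVP//B3LYP-D3(BJ)/def2-SVP in the gas phase.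

Let us look at the bonds themselves. By bond order is meant the Wiberg bond order in the IAO basis, by charge the IAO charge, at B3LYP-D3(BJ)/def2-SVP. At the saddle point you find a bond order of 0.41 for Si4-C2 at the transition state and a bond order of 0.38 for Si4-C7. The ring carries a bond order of 1.41 for C7-C9 and a bond order of 1.50 for C5-C1. Its other two changing bonds show a bond order of 1.26 for C2-C5 and a bond order of 1.39 for C1-C9.

And the charges? Silicon goes from 0.65 e on Si4 at the reactant end of the path to 0.71 e on Si4 at the transition state. The carbon it departs from goes from -0.35 e on C7 at the reactant end of the path to -0.23 e on C7 at the transition state. The carbon it reaches goes from -0.06 e on C2 at the reactant end of the path to -0.17 e on C2 at the transition state.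

Where, then, does the saddle point stand along the path? Si4-C2 stands at 54% of its change in bond order, and Si4-C7 stands at 55% of its change in bond order. Si4-C7 and Si4-C2 are about equally far along at the transition state. On average the two forming and breaking bonds stand at 55% of their change in bond order at the transition state, with a synchronicity of 0.99 at the transition state. Of the stretching of the two forming and breaking bonds in the imaginary mode, Si4-C2 makes up 46%. The blind forecast that the transition state would be late does not hold: the saddle point is central.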